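`COC(=O)C[N+:2](=[CH2:6])[O-:4].C1[CH:1]=[CH:9]1`

Which bonds have to be made and broken, between the labelled atoms C6, C1, O4 and C9, in `COC(=O)C[N+:2](=[CH2:6])[O-:4].C1[CH:1]=[CH:9]1>>COC(=O)C[N:2]1[CH2:6][C@@H:1]2C[C@@H:9]2[O:4]1`?

The step drawn here, read from left to right, is a 1,3-dipolar cycloaddition of a nitrone to an alkene.

What does the nitrone bring? The nitrone `[CH2:6]=[N+:2]([O-:4])CC(=O)OC` holds the chain C6, N2, O4. C6 is a methylene carbon double-bonded to N2, and O4 is singly bonded to N2. N2 bears the formal positive charge and O4 the formal negative charge. A methylene group carrying a methyl ester completes the substituents on N2.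

What does the alkene bring? The alkene `[CH:9]1=[CH:1]C1` is cyclopropene, a three-membered ring. C1 and C9 share the double bond, each carries one hydrogen, and a ring methylene links the two.

Which bonds change? C6-C1 forms, and O4-C9 forms. C6-N2 drops to a single bond, and C1-C9 drops to a single bond. No bond is broken outright in the drawing.

What stands on the product side? The product `COC(=O)C[N:2]1[CH2:6][C@@H:1]2C[C@@H:9]2[O:4]1` is one neutral molecule with a five-membered ring of N2, C6, C1, C9 and O4. This ring shares C1-C9 with the three-membered ring. C1 and C9 are drawn as stereocentres.

The energies are electronic, in the gas phase; by reaction energy is meant the difference between the separate, relaxed molecules of the two sides; both levels are run on one set of geometries, from B3LYP-D3(BJ)/def2-SVP.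

At B3LYP/def2-SVP this step's reaction energy is -54.1 kcal/mol; at B3LYP-D3(BJ)/def2-SVP it is -58.8 kcal/mol: the reaction energy shifts by -4.7 kcal/mol.

For this class (482 counted steps), the same change of level shifts the reaction energy by -7.4 kcal/mol in the median, by -9.0 kcal/mol to -6.1 kcal/mol in eight of ten; this step, one of those counted, lies over that span.

For a further step in this class, its reaction energy at B3LYP/def2-SVP less 7.4 kcal/mol stands for the one at B3LYP-D3(BJ)/def2-SVP, give or take 1.6 kcal/mol (how far that span reaches from its median); such a margin covers the move from one level to the other and says nothing of the error left at the second.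

Worked on this step, -54.1 kcal/mol less 7.4 kcal/mol makes -61.5 kcal/mol, against -58.8 kcal/mol at B3LYP-D3(BJ)/def2-SVP; the difference, 2.7 kcal/mol, is outside the margin.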